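Student: When people quote "the barrier" for this step, which number do they mean?

Tutor: Let us read the drawing before any number: `C1CC[C@@H]([N:8]1Cc1oc(cc1)-c1ccccc1F)c1ccc(cc1)OC.[CH3:4][Br:3]>>COc1ccc([C@H]2CCC[N@+:8]2(Cc2ccc(-c3ccccc3F)o2)[CH3:4])cc1.[Br-:3]`. The substrate holds a saturated five-membered ring with one nitrogen in it. That nitrogen is N8, and it bears three carbons: two ring carbons and a methylene group. One of the ring carbons next to N8 carries a methoxyphenyl group, and the methylene group links N8 to a furan ring that carries a fluorophenyl group. C4 bears three hydrogens and Br3. In the product N8 bears four carbons and a positive formal charge, and bromide stands as a separate ion. N8-C4 forms and C4-Br3 breaks.

In kind, the step is an SN2 attack on an alkyl halide by a tertiary amine.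

What is open? How high is the saddle point, in which kind of energy, and counted from where?

For this step, gas-phase electronic energy is meant, measured from the separated molecules, where nothing else is named. A neural network potential named OrbMol v2 supplied both geometries and energies. The calculation assigns the saddle point a 22.1 kcal/mol barrier in electronic energy above the separated molecules. The barrier belongs to a single starting conformer.

Now change the kind of energy. The treatment of low modes after Grimme places each vibration's entropy between that of a harmonic oscillator and that of a free rotor, the softer the vibration the closer to the rotor, while zero-point energy and enthalpy stay harmonic. With that treatment the saddle point carries a 35.9 kcal/mol barrier in free energy (298 K, 1 atm, low modes after Grimme) above the separate molecules. Put as a shift, in free energy, the barrier counted from the separate molecules lies 13.8 kcal/mol higher than in electronic energy.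

Next, the zero of the count: are the two partners taken apart, or taken as one assembly? The second choice gives a 27.5 kcal/mol barrier in electronic energy above the partners' complex. The electronic barrier is 5.4 kcal/mol higher from the complex of both partners than from the isolated molecules. The free-energy counterpart is a 30.1 kcal/mol barrier in free energy above the two partners' complex. The potential was trained to match ωB97M-V/def2-TZVPD.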